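Which bonds have to be made and broken in `CC1(C[S@+:1](CCOC(=O)N2CCN(c3cc4c(cc3F)c(=O)c(C(=O)[O-])cn4C3CC3)CC2)[O-:3])COC1.[Br:9][CH2:4]C=C>>C=C[CH2:4][O:3][S@@+:1](CCOC(=O)N1CCN(c2cc3c(cc2F)c(=O)c(C(=O)[O-])cn3C2CC2)CC1)CC1(C)COC1.[Br-:9]`? O3-C4 forms and C4-Br9 breaks. In the substrate, O3 is bonded to S1; O3 bears a formal negative charge and S1 a formal positive one. The substrate carries a second negative charge on its carboxylate group, and that group is unchanged in the product. In the allyl bromide, C4 is the methylene carbon between the vinyl group and Br9. In the products, O3 is bonded to both S1 and C4, and Br9 stands alone as bromide.

As drawn, the step is a displacement of halide from an alkyl halide by an anion.

So how high is the barrier? Is it one number or several? What happens to it when you change the kind of energy, and what happens when you change the zero? Fix the convention now: counting starts at the separate molecules, with gas-phase electronic energy, if nothing else is said. The neural network potential OrbMol v2 yielded both geometries and energies.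

Take the bare electronic energy: the saddle point carries a barrier of 13.0 kcal/mol in electronic energy above the separate molecules. What about the next kind of energy on your list? Low modes after Grimme means this: each vibration's entropy lies between that of a harmonic oscillator and that of a free rotor, the softer the vibration the closer to the rotor, while zero-point energy and enthalpy stay harmonic. With that treatment in place, in free energy (low modes treated after Grimme, 298 K, 1 atm), the barrier counted from the separated molecules lies 14.7 kcal/mol above its value in electronic energy. The saddle point now carries a barrier of 27.7 kcal/mol in free energy above the separate molecules. The path was traced from one initial conformer.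

Now the zero: with two partners, which one do you take? Counting from the two partners' complex instead of the separate molecules puts 10.5 kcal/mol on the electronic barrier. You can quote that same saddle point as a barrier of 23.5 kcal/mol in electronic energy above the partners' complex. On the free-energy side, you can quote it as a barrier of 24.5 kcal/mol in free energy above the two partners' complex. The potential stands in for ωB97M-V with def2-TZVPD.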